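Which bonds have to be made and broken in `C[C+]([CH:8]=[CH2:5])[C:1](C(C)(C)C)=[CH2:3]>>CC1=[C:1](C(C)(C)C)[CH2:3][CH2:5][CH+:8]1`? The step drawn here, read from left to right, is a 4 pi electrocyclic ring closure of a pentadienyl cation. One bond forms, C5-C3, and no bond breaks. Three bonds change order: C5-C8 drops to a single bond, C1-C3 drops to a single bond, and the bond from C1 to the central carbon of the pentadienyl chain rises to a double bond.

Now take the reactant by itself, `[CH2:5]=[CH:8][C+](C)[C:1](=[CH2:3])C(C)(C)C`. What do you see along its carbon chain? Count five carbons in a row: C3, C1, an unlabelled central carbon, C8 and C5. The central carbon bears the formal positive charge and a methyl group. To one side of it lies the vinyl arm, with C8 double-bonded to C5. To the other side lies C1, double-bonded to C3.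

What do the reacting atoms carry? C3 and C5 are the two methylene ends of the chain, with two hydrogens each and no other substituent. C8 bears one hydrogen. C1 bears no hydrogen; its substituent is a tert-butyl group, joined to C1 through that group's quaternary carbon. So the two carbons that meet carry hydrogens alone, and the tert-butyl group stands on the atom next to C3.

And what is new in the product, `CC1=[C:1](C(C)(C)C)[CH2:3][CH2:5][CH+:8]1`? A five-membered ring, closed by C5-C3. C1 is now double-bonded to the ring carbon that bears the methyl group, and the formal positive charge stands on C8, which still has its one hydrogen.

Gas phase, electronic energies, barriers from the reactant at its lowest located minimum; the geometries come from B3LYP-D3(BJ)/def2-SVP. From M06-2X/def2-TZVP to ωB97M-V/def2-TZVP this step's barrier goes from 4.9 kcal/mol to 4.2 kcal/mol: by -0.7 kcal/mol. Over 188 steps of the class, computed alike, that change has a median of -1.2 kcal/mol; its middle eight tenths run from -1.7 kcal/mol to -0.8 kcal/mol: this step lies over the upper end of that span. A next step of this class computed alike: its barrier at M06-2X/def2-TZVP plus the class's median, give or take 0.5 kcal/mol, is what to expect at ωB97M-V/def2-TZVP: it held in eight of ten or more of these steps. For this step too the sum came within the allowance: 3.7 kcal/mol, 0.5 kcal/mol from its barrier at ωB97M-V/def2-TZVP; that allowance is the span's longer side: a step can lie beyond the nearer end of the span and within the allowance; without the median added the miss is 0.7 kcal/mol; this step is itself among the 188 steps counted.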